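How does the barrier of the rearrangement of the allyl aryl ether `CC(=O)O[c:7]1[cH:12][cH:4][c:11]([O:13][CH2:8][CH:5]=[CH2:2])[cH:10][cH:1]1` respond when its acetoxy group is exchanged for the methylsulfonyl group of `CS(=O)(=O)[c:7]1[cH:12][cH:4][c:11]([O:13][CH2:8][CH:5]=[CH2:2])[cH:10][cH:1]1`? In both ethers the ring carbon C11 carries the oxygen O13, and O13 carries the allyl chain C8, C5, C2. C4 is a ring neighbour of C11. C4-C2 forms and O13-C8 breaks. The drawn products are `[CH2:8]=[CH:5][CH2:2][C@H:4]1[CH:12]=[C:7](OC(C)=O)[CH:1]=[CH:10][C:11]1=[O:13]` and `[CH2:8]=[CH:5][CH2:2][C@H:4]1[CH:12]=[C:7](S(C)(=O)=O)[CH:1]=[CH:10][C:11]1=[O:13]`, each with a carbonyl at C11 and the allyl chain on C4. Both transition states are chairs. The varied group sits on C7, outside both of these bonds. C7 stands opposite C11 in the ring, and C12 lies between C7 and C4.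

The forecaster reasoned that neither group touched the reacting bonds, and that the effect would pass through the ring. The forecaster pictured O13 taking on partial negative charge as the allyl fragment pulled away. It expected that charge to reach C7. It reasoned that a group pulling density at C7 would stabilize the transition state relative to the reactant. The forecaster judged the methylsulfonyl group a strong acceptor. It thought the acetoxy group a much weaker one, since its oxygen lone pair would return density to the ring. It expected a push-pull interaction in the methylsulfonyl reactant to offset part of this gain. The forecaster concluded that the methylsulfonyl member would have the lower barrier; it also guessed the gap between the two.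

What follows is electronic energy at ωB97M-V/def2-TZVP on geometries from B3LYP-D3(BJ)/def2-SVP in the gas phase wherever nothing else is named, with each barrier counted from the reactant at its lowest located minimum. On the direction of the effect, the blind forecast that the methylsulfonyl member would have the lower barrier does not hold: the barrier in electronic energy above the reactant at its lowest located minimum at ωB97M-V/def2-TZVP//B3LYP-D3(BJ)/def2-SVP in the gas phase for the acetoxy member, 38.7 kcal/mol, is lower than that for the methylsulfonyl member, 40.7 kcal/mol. The blind forecast of 1.3 kcal/mol for the gap by which the methylsulfonyl member would lie below the other, both barriers taken in electronic energy above the reactant at its lowest located minimum at ωB97M-V/def2-TZVP//B3LYP-D3(BJ)/def2-SVP in the gas phase, came out 3.3 kcal/mol too large. Between the two members, the barrier in electronic energy above the reactant at its lowest located minimum at ωB97M-V/def2-TZVP//B3LYP-D3(BJ)/def2-SVP in the gas phase of the acetoxy member lies 2.0 kcal/mol below that of the methylsulfonyl member.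

Now the transition states. Bond orders are Wiberg bond orders in the IAO basis and charges are IAO charges, at B3LYP-D3(BJ)/def2-SVP. The ring atom C4 stands one atom away from C7, and the bond to ask about is C4-C2, set against O13-C8, in each member. O13-C8 is further along than C4-C2 at the transition state of the acetoxy member, and at the transition state of the methylsulfonyl member, C4-C2 is less advanced than O13-C8. Side by side, the two members are about the same in the share of its change in bond order that C4-C2 has made, the share of its change in bond order that O13-C8 has made, the charge on C4, the charge on O13, the charge on C8 and the charge on C2, all at the transition state. As to the place of the saddle point on the path, the transition state is central in both members.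

Where the step ends is the remaining question. In both drawn products C7 stands in a double bond to C12. The reaction energy in electronic energy between the separate, relaxed molecules of the two sides at ωB97M-V/def2-TZVP//B3LYP-D3(BJ)/def2-SVP in the gas phase for the acetoxy member, 8.8 kcal/mol, is lower than that for the methylsulfonyl member, 10.7 kcal/mol. For these two transition states, the barrier in electronic energy above the reactant at its lowest located minimum at B3LYP-D3(BJ)/def2-SVP in the gas phase for the methylsulfonyl member, 34.9 kcal/mol, is higher than that for the acetoxy member, 33.2 kcal/mol.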